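Look first at the two alcohols as drawn, `[H]/N=N\[CH:3]([OH:2])[CH2:8]C` and `COC[CH:3]([OH:2])[CH2:8]C`. In both, C3 carries the hydroxyl oxygen O2 with its hydrogen H2, and it carries the ethyl group through C8. Which bonds change? C8-H2 forms, O2-H2 breaks, C3-C8 breaks, and the carbon-oxygen link C3-O2 rises to a double bond. Ethane leaves and an aldehyde stays. The reacting atoms make a ring of four atoms at the saddle point.

What differs between the two? Only the remaining group on C3, an atom that gives up a bond. In one member it is a cis diazenyl group, bound to C3 through nitrogen. In the other it is a methoxymethyl group, bound through a saturated carbon with the ether oxygen one atom further out.

What would you expect from that alone? The forecaster reasoned that the nitrogen-nitrogen double bond would come into conjugation with the growing carbonyl as C3 flattens. It thought that this should stabilise the saddle point. A weak contact between the hydroxyl hydrogen and the nearby nitrogen lone pair might steady the reactant and take back part of that gain. The forecaster judged the methoxymethyl group to offer no conjugation and expected it to act much like a plain alkyl group. The forecaster expected the diazenyl member to have the lower barrier, by a moderate margin.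

A word on conventions: what follows is electronic energy at ωB97M-V/def2-TZVP on geometries from B3LYP-D3(BJ)/def2-SVP in the gas phase wherever nothing else is named, with each barrier counted from the minimum at the reactant end of the path. On the ordering of the two, the blind forecast that the diazenyl (cis) member would have the lower barrier does not hold: the barrier in electronic energy above the minimum at the reactant end of the path at ωB97M-V/def2-TZVP//B3LYP-D3(BJ)/def2-SVP in the gas phase for the methoxymethyl member, 88.2 kcal/mol, is lower than that for the diazenyl (cis) member, 93.7 kcal/mol. In the calculation, the barrier in electronic energy above the minimum at the reactant end of the path at ωB97M-V/def2-TZVP//B3LYP-D3(BJ)/def2-SVP in the gas phase of the diazenyl (cis) member lies 5.5 kcal/mol above that of the methoxymethyl member. The blind forecast of 3.0 kcal/mol for the gap by which the diazenyl (cis) member would lie below the other, both barriers taken in electronic energy above the minimum at the reactant end of the path at ωB97M-V/def2-TZVP//B3LYP-D3(BJ)/def2-SVP in the gas phase, came out 8.5 kcal/mol too large.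

Now turn to the saddle points. The varied group stands on C3. The bond to ask about next is C3-C8, and here C3-C8 at the transition state of the methoxymethyl member, 1.96 Å, is shorter than C8-C3 at the transition state of the diazenyl (cis) member, 2.04 Å. Then comes the hydroxyl bond on the neighbouring oxygen: O2-H2 at the transition state of the methoxymethyl member, 1.36 Å, is longer than H2-O2 at the transition state of the diazenyl (cis) member, 1.31 Å. What do the two share? You find that the two members are about the same in the C8-H2 distance, the mean share of their change in bond order that the three forming and breaking bonds have made and the synchronicity, all at the transition state, and the transition state is central in both members.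

How far has each bond come? For that, bond orders are Wiberg bond orders in the IAO basis, at B3LYP-D3(BJ)/def2-SVP. Within the ring, at the transition state of the diazenyl (cis) member, C8-H2 is less advanced than C8-C3, and at the transition state of the diazenyl (cis) member, C8-H2 is less advanced than H2-O2. For the other alcohol, at the transition state of the methoxymethyl member, C8-H2 is less advanced than C3-C8, and at the transition state of the methoxymethyl member, C8-H2 is less advanced than O2-H2.

Where does the step end? At the product side, the reaction energy in electronic energy between the minima at the two ends of the path at ωB97M-V/def2-TZVP//B3LYP-D3(BJ)/def2-SVP in the gas phase for the methoxymethyl member, 13.0 kcal/mol, and that for the diazenyl (cis) member, 12.7 kcal/mol, are about the same.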